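The groups on and next to the reacting atoms can be read off the labelled reaction, `[CH:7]#[N+:2][NH-:4].CC[C:1]#[C:8]C(=O)OC>>CC[c:1]1[nH:4][n:2][cH:7][c:8]1C(=O)OC`. The step drawn here, read from left to right, is a 1,3-dipolar cycloaddition of a nitrile imine to an alkyne. The nitrile imine `[CH:7]#[N+:2][NH-:4]` carries hydrogen at both of its ends and no other substituent. Its three heavy atoms run as a chain with N2 in the middle: C7 bears one hydrogen and is joined to N2 by a triple bond, N2 bears no hydrogen and carries the formal positive charge, and N4 bears one hydrogen and carries the formal negative charge. The alkyne `CC[C:1]#[C:8]C(=O)OC` is neutral and has two different ends, and neither of its triple-bonded carbons bears a hydrogen. C1 bears an ethyl group, which places a methylene group directly on that carbon. C8 bears a methyl ester group, which places a carbonyl carbon directly on C8. Two bonds form in this step. C7-C8 forms between the carbon end of the nitrile imine and the ester-bearing alkyne carbon, and N4-C1 forms between the nitrogen end and the ethyl-bearing alkyne carbon. The product `CC[c:1]1[nH:4][n:2][cH:7][c:8]1C(=O)OC` is neutral and has a new five-membered ring of C1, N4, N2, C7 and C8, with the ethyl group on C1, a hydrogen on N4, a hydrogen on C7 and the ester group on C8. Read as alternating single and double bonds, this ring has a double bond at C7-N2 and at C8-C1, each of them a triple bond in the reactants. Geometries from B3LYP-D3(BJ)/def2-SVP; on them electronic energies in the gas phase, barriers from the separated molecules. 3.7 kcal/mol at B3LYP-D3(BJ)/def2-SVP, 6.3 kcal/mol at B3LYP-D3(BJ)/def2-TZVP: this step's barrier moves by +2.6 kcal/mol between the two. The 103 steps of its class computed alike show +2.5 kcal/mol in the median for that change, eight of ten between +2.0 kcal/mol and +3.6 kcal/mol: this step lies inside that span. The barrier at B3LYP-D3(BJ)/def2-SVP with the class's median added came within 1.1 kcal/mol of the barrier at B3LYP-D3(BJ)/def2-TZVP in eight of ten or more of these steps: allow for as much on a next step of the class. On this step itself 3.7 kcal/mol with the median added gives 6.2 kcal/mol, 0.1 kcal/mol from the 6.3 kcal/mol at B3LYP-D3(BJ)/def2-TZVP: within that allowance; with nothing added the two barriers lie 2.6 kcal/mol apart; this step is one of the 103 steps counted.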